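A: In `CC(=O)O[C:2]1=[CH:5][CH2:4][S:1](=O)(=O)[CH2:7]1>>CC(=O)O[C:2]([CH:5]=[CH2:4])=[CH2:7].O=[S:1]=O` the left side is a ring of five atoms. S1 is a sulfone sulfur with two oxygens on it, and its two ring neighbours are the methylene carbons C4 and C7.

B: Where does the substituent stand?

A: On C2. That carbon carries the acetoxy group through an oxygen and is doubly bonded to C5, which bears one hydrogen. C7 is joined to C2 and C4 is joined to C5, so one methylene on the sulfur stands next to the carbon with the acetoxy group and the other next to the carbon with the hydrogen.

B: What has to go, reading across the arrow?

A: Both bonds from sulfur to carbon. C4-S1 and C7-S1 break, and S1 departs with its two oxygens as `O=S=O`, sulfur dioxide.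

B: Does a bond form anywhere?

A: None joins two atoms that were apart. The four carbons stay linked in the chain C7, C2, C5, C4, and the changes among them are changes of order. C4-C5 rises to a double bond, C2-C7 rises to a double bond, and C5-C2 drops to a single bond.

B: So the ring is gone on the right side?

A: Yes. The right side is two separate molecules, and neither holds a ring. The diene `[CH2:4]=[CH:5][C:2](=[CH2:7])OC(C)=O` has C7 and C4 as its two methylene ends, and C2 and C5 as its inner carbons.

B: And the acetoxy group?

A: It stays on C2, with its own bonds as drawn on both sides of the arrow. No hydrogen moves either: C5 keeps its one hydrogen, and C4 and C7 keep two each.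

B: What does the path from the ring to the two products cost?

A: No structure was relaxed in a solvent: each number there rests on single points at the gas-phase geometries and is set against the gas phase; energies are electronic, at B3LYP-D3(BJ)/def2-SVP, the barrier counted from the minimum at the reactant end of the path; 0.5 kcal/mol or less counts as about the same. The calculation gives a barrier of 19.6 kcal/mol in the gas phase.

B: For acetonitrile, the conductor-like model raises the barrier by 0.7 kcal/mol; SMD raises it by 0.8 kcal/mol.

A: For toluene, the conductor-like model raises the barrier by 0.5 kcal/mol; SMD raises it by 0.5 kcal/mol: both count as about the same as in the gas phase.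

B: Acetonitrile and toluene leave the barrier about where the other does, 0.2 kcal/mol apart, both in the conductor-like model.

A: The charges are IAO charges. The labelled atoms are the sulfur S1 and the four carbons C2, C4, C5 and C7 as drawn: C4-S1 and C7-S1 break, C4-C5 and C2-C7 rise to double bonds, and C5-C2 drops to a single bond.

B: Signs aside, the labelled atoms bear 0.62 e less charge at the transition state than at the reactant end of the path.

A: In every 100 steps computed alike whose labelled atoms bear over 0.10 e less charge, signs aside, at the transition state, acetonitrile in the conductor-like model lowers the barrier in 31, raises it in 33 and leaves it about the same in 36: this step belongs to the 33 with the higher barrier; in SMD acetonitrile raises this step's barrier. B3LYP-D3(BJ)/def2-SVP puts this step's gas-phase barrier too low: on the same geometries ωB97M-V/def2-TZVP gives 33.7 kcal/mol.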